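`CC(=O)[CH:4]=[N+:2]=[N-:3].C/[CH:9]=[CH:7]/C=O`

Let us draw the ring of five atoms in which everything happens: C4, N2, N3, C9 and C7. Three of them come from the diazo ketone `CC(=O)[CH:4]=[N+:2]=[N-:3]`, where C4 carries the acetyl group and a hydrogen, N2 is the positively charged middle nitrogen and N3 is the negatively charged end. The other two come from the enal `C/[CH:9]=[CH:7]/C=O`, where C9 bears the methyl group and C7 bears the aldehyde group. The product we write as `CC(=O)[C@@H:4]1[N:2]=[N:3][C@H:9](C)[C@H:7]1C=O`, a five-membered ring with a nitrogen-nitrogen double bond inside it.

Now we go round the ring and mark the bonds. C4-C7 forms, joining the carbon next to the acetyl group to the carbon next to the aldehyde group. N3-C9 forms, joining the terminal nitrogen to the methyl-bearing carbon. C4-N2 drops to a single bond, and C7-C9 drops to a single bond as well. Two new bonds, then, close the ring.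

What do we want to know? How long are the two new bonds at the start of the stretch in which the bonds change, and what has the energy come to there? Where on that stretch does the transition state lie, and how high is it? How far along is each new bond when it reaches the midpoint of its own change? And what does the ring look like on the product side of the summit?

We write two conventions in the corner of the board: the bond orders are of Wiberg's kind, in the IAO basis, and energies are given in electronic energy at B3LYP-D3(BJ)/def2-SVP in the gas phase, unless something else is named, and a barrier is counted from the complex of the two partners.

We begin at the reactant end and look at the two gaps, from C4 across to C7 and from N3 across to C9. In the calculation, 4% into the stretch of the path in which the bonds change, the electronic energy at B3LYP-D3(BJ)/def2-SVP in the gas phase stands at 10.2 kcal/mol above the complex of the two partners; C4-C7 is 2.68 Å long (bond order 0.04), N3-C9 is 2.49 Å long (0.07).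

Next we ask for the summit. On its place, the transition state comes at 47% of the stretch of the path in which the bonds change, and judged by how far the bond changes have come, the transition state is central. For its height the computed path has a barrier of 22.9 kcal/mol in electronic energy above the complex of the two partners at B3LYP-D3(BJ)/def2-SVP in the gas phase. A single-point energy on the same geometry comes to a barrier of 24.8 kcal/mol in electronic energy above the complex of the two partners at ωB97M-V/def2-TZVP//B3LYP-D3(BJ)/def2-SVP in the gas phase.

Now the two new bonds, each against its own midpoint. For the carbon-carbon one, C4-C7 is half changed at 58% of the stretch of the path in which the bonds change. For the nitrogen-carbon one, N3-C9 is half changed at 50% of that stretch. As to the overall form, the path runs in one stage.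

Finally we step past the summit and look again at the same two distances across the closing ring, and at the energy that goes with them. The optimised path shows that 76% into the stretch of the path in which the bonds change, the electronic energy at B3LYP-D3(BJ)/def2-SVP in the gas phase stands at 10.7 kcal/mol above the complex of the two partners; C4-C7 is 1.90 Å long (bond order 0.71), N3-C9 is 1.73 Å long (0.79).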